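`CC[N:6](C)/[CH:5]=[CH:8]\C(N)=O`

Take the drawing first. N6 carries an ethyl group and a methyl group and is bonded to C5. C5 has one hydrogen and is joined by a double bond to C8, and C8 has one hydrogen and carries the primary amide group. The step as drawn is `CC[N:6](C)/[CH:5]=[CH:8]\C(N)=O>>CC[N@@+:6]1(C)[C@@H:8](C(N)=O)[CH-:5]1`. Nothing is added and nothing leaves; one molecule rearranges. N6 and C8 are unconnected on the left and bonded on the right, so a three-membered ring of N6, C5 and C8 closes. N6-C8 is the new bond, and C5-C8 drops to a single bond. On the right N6 has four bonds and a positive charge, while C5 has a formal negative charge. The ethyl, methyl and amide groups all stay on the atoms that carried them.

From these structures a forecaster expected a hard step. The forecaster reasoned that the amino nitrogen would give up its conjugation through the double bond into the amide group. It reasoned that the molecule would take on a three-membered ring with a four-bonded positive nitrogen. The forecaster argued that the negative charge on C5 would find no acceptor, with the amide group on the other ring carbon. The forecaster judged that separated charges would cost dear with nothing around the molecule to help. All of these costs were expected to land on the barrier. The forecaster inferred that the product would lie so high that the transition state should look very much like it. It concluded that the transition state would be late, with N6-C8 shrunk almost to a ring bond at the top of the energy. The forecaster pictured one single motion with no intermediate, since only one bond would form and the pi electrons would simply shift along with it.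

Now to the path itself, with one distance to watch. Energies are given in electronic energy at B3LYP-D3(BJ)/def2-SVP in the gas phase, unless something else is named, and a barrier is counted from the minimum at the reactant end of the path. The bond orders are of Wiberg's kind, in the IAO basis. The gap between N6 and C8 is the place to look in the molecule: 3% into the stretch of the path in which the bonds change, the electronic energy at B3LYP-D3(BJ)/def2-SVP in the gas phase stands at 70.3 kcal/mol above the minimum at the reactant end of the path; N6-C8 is 2.02 Å long (bond order 0.19).

Where is the top of the climb? The transition state comes at 52% of the stretch of the path in which the bonds change. And the new ring bond? N6-C8 is half changed at 45% of that stretch. On the position of that top, the blind forecast that the transition state would be late does not hold: judged by how far the bond changes have come, the transition state is central.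

How high is it? The climb comes out as an 86.5 kcal/mol barrier in electronic energy above the minimum at the reactant end of the path at B3LYP-D3(BJ)/def2-SVP in the gas phase. Beside it stands an 83.5 kcal/mol barrier in electronic energy above the minimum at the reactant end of the path at ωB97M-V/def2-TZVP//B3LYP-D3(BJ)/def2-SVP in the gas phase. The blind forecast of 58.0 kcal/mol for the barrier in electronic energy above the minimum at the reactant end of the path at B3LYP-D3(BJ)/def2-SVP in the gas phase came out 28.5 kcal/mol too low. And the shape of the path? The blind forecast that the path would run in one stage holds: the path has a single stage.

Then look at N6-C8 once more, on the other side of the top: 94% into the stretch of the path in which the bonds change, the electronic energy at B3LYP-D3(BJ)/def2-SVP in the gas phase stands at 77.3 kcal/mol above the minimum at the reactant end of the path; N6-C8 is 1.59 Å long (bond order 0.83). At 94% of that stretch the path is not yet at its end: the energy there lies 14.8 kcal/mol above the minimum at the product end of the path. The calculation gives a reaction energy in electronic energy between the minima at the two ends of the path at B3LYP-D3(BJ)/def2-SVP in the gas phase that comes to 62.5 kcal/mol. B3LYP-D3(BJ)/def2-SVP puts this step's reaction energy too high: on the same geometries ωB97M-V/def2-TZVP gives +55.1 kcal/mol.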